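I start with what the forecaster could see. It had the two structures, `C[C@H:3]1[O:2]C[C:4]1=O` and `C[C-]=[O+]CC=O`, the list of bonds that change, and the question. It had no number from any calculation.

I read the drawing myself. The reactant is a ring of four atoms. C3 carries a methyl group and H3, and it is bonded to O2 and to C4. C4 is the ketone carbon. In the step C3-C4 breaks. C3-H3 breaks. C4-H3 forms. So the ring opens and C4 ends as an aldehyde carbon. C3 is drawn with a negative formal charge and O2 with a positive one. The reacting atoms C3, C4 and H3 make a ring of three atoms at the saddle point.

Now the forecaster's reasoning. The forecaster reasoned that a product with separated charges would lie high above the cyclic ketone in the gas phase. It reasoned that opening the small ring would help somewhat, but that this could not pay for the lost carbon-carbon bond and the new charges. The barrier was therefore expected to be large. The forecaster argued that the transition state should look like the product, since the product was expected to be the higher end. H3 was expected to be well on its way to C4. The forming bond to H3 was expected to be shorter than the breaking one.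

I turn to the geometry. At the start the calculation gives a C3-H3 distance of 1.11 Å at the reactant end of the path and a C3-C4 distance of 1.53 Å. The saddle point shows C4-H3 at 1.15 Å and C3-H3 at 2.06 Å and C3-C4 at 1.78 Å at the transition state. The end of the journey for H3 is a C4-H3 distance of 1.12 Å at the product end of the path.

Next I ask how far each bond has gone. A word on the measures: the charges are IAO charges and the bond orders are of Wiberg's kind, in the IAO basis, at B3LYP-D3(BJ)/def2-SVP. For the hydrogen, C4-H3 has covered 90% of the way to its product bond order at the transition state, and C3-H3 has covered 93% of the way to its product bond order. For the ring bond, C3-C4 has covered 33% of the way to its product bond order. As for the sequence, along the path C3-H3 and C4-H3 change together, and along the path C3-C4 lags behind C4-H3. O2 takes part too, and the calculation gives C3-O2 with a bond order of 1.43 at the transition state. On the whole, the three forming and breaking bonds have made 72% of their change in bond order on average.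

Now the energy. The convention: unless something else is named, an energy here is an electronic energy at ωB97M-V/def2-TZVP on geometries from B3LYP-D3(BJ)/def2-SVP in the gas phase, and a barrier is counted from the minimum at the reactant end of the path. The calculation gives a barrier of 58.9 kcal/mol in electronic energy above the minimum at the reactant end of the path at ωB97M-V/def2-TZVP//B3LYP-D3(BJ)/def2-SVP in the gas phase. The far end of the path gives a reaction energy of 45.7 kcal/mol in electronic energy between the minima at the two ends of the path at ωB97M-V/def2-TZVP//B3LYP-D3(BJ)/def2-SVP in the gas phase.

I go through the guesses one at a time. On the height of the climb: the blind forecast of 62.0 kcal/mol for the barrier in electronic energy above the minimum at the reactant end of the path at ωB97M-V/def2-TZVP//B3LYP-D3(BJ)/def2-SVP in the gas phase came out 3.1 kcal/mol too high. On the place of the saddle point: the blind forecast that the transition state would be late holds: the saddle point is late. On the forming bond to hydrogen: the blind forecast of 1.28 Å for C4-H3 at the transition state came out 0.13 Å too long, which counts as a hit. On the breaking bond to hydrogen: the forecast of 1.42 Å for C3-H3 came out 0.64 Å too short.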